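Which groups sit on the reacting atoms? The reaction as drawn is `C[CH2:8][OH:1].C/[N:5]=[CH:6]/c1cc(F)cc(F)c1>>C[CH:8]=[O:1].C[NH:5][CH2:6]c1cc(F)cc(F)c1`. C8 carries a methyl group, the oxygen O1 and the hydrogen H8, and H1 sits on O1. C6 is double-bonded to N5 and carries a phenyl ring with two fluorines. N5 carries a methyl group. The bonds H8-C6 and H1-N5 form, while H8-C8 and O1-H1 break. C8-O1 rises to a double bond and C6-N5 drops to a single bond.

As drawn, from left to right, this step is an uncatalysed transfer of two hydrogens from an alcohol to an imine.

What should decide the height of the climb? The forecaster pictured H8 moving as a hydride from C8 to C6 and H1 moving as a proton from O1 to N5 in one motion. It reasoned that stretching H8-C8 would be the main cost. The methyl group on C8 should help release the hydride. The two fluorines should make C6 a readier acceptor. The methyl group on N5 should oppose this slightly. The forecaster judged that these effects would only trim the barrier.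

And the balance of the whole exchange? The forecaster reasoned that oxidising the alcohol carbon would cost roughly what reducing the carbon-nitrogen double bond returns. Conjugation of the imine with the ring should make its reduction less favourable. The methyl group of the new carbonyl should give some stabilisation. The forecaster concluded that the balance would lie on the side of release.

How high is the saddle point in the calculation? Unless something else is named, an energy here is an electronic energy at ωB97M-V/def2-TZVP on geometries from B3LYP-D3(BJ)/def2-SVP in the gas phase and a barrier is counted from the separated molecules. The step then has a barrier of 30.0 kcal/mol at ωB97M-V/def2-TZVP//B3LYP-D3(BJ)/def2-SVP in the gas phase, in electronic energy, above the separated molecules. The blind forecast of 36.0 kcal/mol for the barrier in electronic energy above the separated molecules at ωB97M-V/def2-TZVP//B3LYP-D3(BJ)/def2-SVP in the gas phase proved 6.0 kcal/mol too high.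

Where does the count start? The same saddle point also has a barrier of 38.0 kcal/mol at ωB97M-V/def2-TZVP//B3LYP-D3(BJ)/def2-SVP in the gas phase, in electronic energy, above the complex of the two partners. For the two zeros, counted from the complex of the two partners the barrier in electronic energy at B3LYP-D3(BJ)/def2-SVP in the gas phase is 13.6 kcal/mol higher than counted from the separated molecules. One caution: in a basis of this size each partner borrows the other's basis functions once the two are close, which lowers the complex and the transition state by a few kcal/mol against the separated molecules (basis-set superposition).

What do other levels make of the same structures? One set of structures, the saddle point and the minima on both sides as optimised at B3LYP-D3(BJ)/def2-SVP, gives a barrier in electronic energy above the separated molecules in the gas phase of 19.9 kcal/mol at B3LYP-D3(BJ)/def2-SVP, 18.5 kcal/mol at PBE0-D3(BJ)/def2-SVP, 23.8 kcal/mol at ωB97X-D/def2-SVP, 28.1 kcal/mol at ωB97X-D/def2-TZVP and 30.0 kcal/mol at ωB97M-V/def2-TZVP. Going through the series, set against B3LYP-D3(BJ)/def2-SVP, PBE0-D3(BJ)/def2-SVP//B3LYP-D3(BJ)/def2-SVP lowers the barrier, counted from the separated molecules, by 1.4 kcal/mol; both barriers are in electronic energy in the gas phase. Next, set against B3LYP-D3(BJ)/def2-SVP, ωB97X-D/def2-SVP//B3LYP-D3(BJ)/def2-SVP raises the barrier, counted from the separated molecules, by 3.9 kcal/mol; both barriers are in electronic energy in the gas phase. Last of these, set against B3LYP-D3(BJ)/def2-SVP, ωB97X-D/def2-TZVP//B3LYP-D3(BJ)/def2-SVP raises the barrier, counted from the separated molecules, by 8.2 kcal/mol; both barriers are in electronic energy in the gas phase.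

What does a surrounding medium do? For one solvent, at B3LYP-D3(BJ)/def2-SVP, in electronic energy, a conductor-like polarizable continuum model of acetonitrile in place of the gas phase moves the barrier, counted from the separated molecules, by 0.8 kcal/mol: the two values count as about the same. Then, at B3LYP-D3(BJ)/def2-SVP, in electronic energy, the SMD (solvation model based on density) continuum model of acetonitrile in place of the gas phase moves the barrier, counted from the separated molecules, by 0.6 kcal/mol: the two values count as about the same. For the second solvent, at B3LYP-D3(BJ)/def2-SVP, in electronic energy, a conductor-like polarizable continuum model of toluene in place of the gas phase moves the barrier, counted from the separated molecules, by 0.6 kcal/mol: the two values count as about the same. Finally, at B3LYP-D3(BJ)/def2-SVP, in electronic energy, the SMD (solvation model based on density) continuum model of toluene in place of the gas phase moves the barrier, counted from the separated molecules, by 0.6 kcal/mol: the two values count as about the same.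

Where does the step lead? The step ends with a -2.5 kcal/mol reaction energy at ωB97M-V/def2-TZVP//B3LYP-D3(BJ)/def2-SVP in the gas phase, in electronic energy, between the minima at the two ends of the path. The path also shows a 1.0 kcal/mol reaction energy at B3LYP-D3(BJ)/def2-SVP in the gas phase, in electronic energy, between the minima at the two ends of the path. The two sides show a -3.5 kcal/mol reaction energy at ωB97M-V/def2-TZVP//B3LYP-D3(BJ)/def2-SVP in the gas phase, in electronic energy, between the separate, relaxed molecules of the two sides. The blind forecast of -2.0 kcal/mol for the reaction energy in electronic energy between the separate, relaxed molecules of the two sides at ωB97M-V/def2-TZVP//B3LYP-D3(BJ)/def2-SVP in the gas phase proved 1.5 kcal/mol too high, which counts as a hit.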